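The forecaster could see the structures, the list of bonds that change, the level and the medium, and it could see no number from the calculation. The reaction in front of it was `[H]/[N:7]=[C:8](/C)O.C[C:4](O)([OH:3])[CH2:9]O>>C[C:4](O)=[O:3].C[C:8](O)([NH2:7])[CH2:9]O`. Partner A is `C[C:4](O)([OH:3])[CH2:9]O`, which bears O3, C4, H3 and C9, and partner B is `[H]/[N:7]=[C:8](/C)O`, which bears N7 and C8.

What can anyone read off these drawings? C4 carries a methyl group, two hydroxyl groups and C9, and C9 carries a hydroxyl group of its own. One of the hydroxyl groups on C4 is O3 with its hydrogen H3. C8 carries a methyl group and a hydroxyl group and is doubly bonded to N7, and N7 carries a hydrogen of its own. C9-C4 breaks and H3-O3 breaks, while C8-C9 forms and N7-H3 forms. C4-O3 rises to a double bond and C8-N7 drops to a single bond. O3, H3, N7, C8, C9 and C4 make up a ring of six atoms at the transition state.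

The forecaster reasoned that C9 would travel as a poorly stabilised, carbanion-like fragment. It reasoned that the hydroxyl group on C9 would do nothing to stabilise negative charge. The forecaster expected the new carbonyl at C4 to give a strong push and C8 to be a good acceptor. The forecaster concluded that moving such a carbon between two centres would be costly all the same. It reasoned that C9-C4 would have to be substantially broken before C8 could bind C9, so that distance should be long at the transition state. The forecaster expected the basic nitrogen N7 to assist the proton transfer and to pull H3 noticeably away from O3. It judged the exchange of bonds to be roughly balanced, and it expected the transition state to sit near the middle of the path.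

None of that is a number yet, and a sceptic wants several. The first thing to ask is whether one saddle point joins the two ends. The calculation locates a transition state with a single imaginary frequency of 536i cm-1, and the path has a single stage. Which pair of frontier orbitals lies closer in energy? The gap from the HOMO of partner A to the LUMO of partner B at B3LYP-D3(BJ)/def2-SVP, 8.2 eV, is smaller than the gap from the HOMO of partner B to the LUMO of partner A at B3LYP-D3(BJ)/def2-SVP, 8.5 eV.

The next thing to know is the height of the climb, and an energy needs its terms: barriers are counted from the complex of the two partners; unless something else is named they are given in electronic energy, in the gas phase, at M06-2X/def2-TZVP//B3LYP-D3(BJ)/def2-SVP. Does the exchange of bonds release energy at all? The step has a -11.8 kcal/mol reaction energy in electronic energy between the minima at the two ends of the path at M06-2X/def2-TZVP//B3LYP-D3(BJ)/def2-SVP in the gas phase. At this level and between these minima, the step runs further downhill than the roughly balanced exchange that the forecaster expected. How high is the climb that leads there? The calculation gives a 73.0 kcal/mol barrier in electronic energy above the complex of the two partners at M06-2X/def2-TZVP//B3LYP-D3(BJ)/def2-SVP in the gas phase. The blind forecast of 38.0 kcal/mol for the barrier in electronic energy above the complex of the two partners at M06-2X/def2-TZVP//B3LYP-D3(BJ)/def2-SVP in the gas phase lies 35.0 kcal/mol under the calculated value.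

How far has the breaking carbon-carbon bond stretched at the top? The optimised structures have C9-C4 measuring 1.53 Å at the reactant end of the path and C9-C4 measuring 2.27 Å at the transition state. The forecast of 2.15 Å for C9-C4 is 0.12 Å shorter than the calculated value and counts as a hit.

And the bond that gives up the proton? The path offers H3-O3 measuring 0.99 Å at the reactant end of the path and H3-O3 measuring 1.46 Å at the transition state. The forecast of 1.25 Å for H3-O3 is 0.21 Å shorter than the calculated value.

What of the two new bonds? The structures show C8-C9 measuring 2.55 Å and C8-C9 measuring 1.54 Å at the product end of the path. The other new bond appears as N7-H3 measuring 1.09 Å at the transition state and N7-H3 measuring 1.02 Å at the product end of the path.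

Which motions carry the imaginary mode? Of the stretching of the four forming and breaking bonds in the imaginary mode, H3-O3 makes up 44%, and of the stretching of the four forming and breaking bonds in the imaginary mode, C9-C4 makes up 26%. Of the stretching of the four forming and breaking bonds in the imaginary mode, C8-C9 makes up 19%, and of the stretching of the four forming and breaking bonds in the imaginary mode, N7-H3 makes up 10%.

A length still leaves open how the electrons are shared out, and for that question the charges are IAO charges and the bond orders are of Wiberg's kind, in the IAO basis, at B3LYP-D3(BJ)/def2-SVP. What bonding is present at the top of the climb? The bond order of C8-C9 at the transition state, 0.23, is smaller than that of N7-H3, 0.67, and the bond order of C9-C4 at the transition state, 0.37, is larger than that of H3-O3, 0.21. The ring also holds a C4-O3 bond order of 1.41 at the transition state and a C8-N7 bond order of 1.41. Is the travelling hydrogen stripped of electrons on its way? The path has a charge of 0.32 e on H3 at the reactant end of the path and a charge of 0.29 e on H3 at the transition state.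

How much of its journey has each bond covered? C8-C9 has covered 24% of the way to its product bond order, and N7-H3 has covered 71% of the way to its product bond order. C9-C4 has covered 61% of the way to its product bond order, and H3-O3 has covered 74% of the way to its product bond order. Where, then, does the transition state stand on the path? On average the four forming and breaking bonds stand at 57% of their change in bond order. The blind forecast that the transition state would be central holds: the transition state is central.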